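Look first at what sits on the reacting carbons. In the diene `[CH2:1]=[CH:8][C:3](=[CH2:7])F`, fluorine is attached to C3, an inner carbon, and the two methylene ends are C1 and C7. In the second molecule, `[CH2:5]=[CH:6]C=O`, the aldehyde group hangs on C6, and C5 is a bare methylene end. What has to happen? C1-C6 forms and C7-C5 forms, so a six-membered carbon ring closes, as drawn in `O=C[C@H:6]1[CH2:1][CH:8]=[C:3](F)[CH2:7][CH2:5]1`. In that drawing C1-C8, C3-C7 and C5-C6 drop to single bonds, C8-C3 rises to a double bond, and fluorine still stands on C3.

How high would you put the climb with only these drawings in hand? The forecaster reasoned that the aldehyde group pulls electron density out of the double bond it is attached to, so that the diene should act as the giving partner. It thought that fluorine gives by one route and takes by another, and that it should therefore change the barrier in neither direction by much. The forecaster expected an ordinary barrier for a simple diene with this kind of partner. For the reaction energy, the forecaster reasoned that two pi bonds are traded for two sigma bonds, so that energy should be released strongly. It thought that the lost conjugation of the aldehyde group and the fluorine kept on the ring double bond would trim that release.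

Now you need a convention: what follows is electronic energy at ωB97M-V/def2-TZVP on geometries from B3LYP-D3(BJ)/def2-SVP in the gas phase wherever nothing else is named, with each barrier counted from the separated molecules. For the saddle point, whose reacting atoms make a ring of six, endo, the calculation finds a barrier of 17.8 kcal/mol in electronic energy above the separated molecules at ωB97M-V/def2-TZVP//B3LYP-D3(BJ)/def2-SVP in the gas phase. On the height of that climb, the blind forecast of 18.0 kcal/mol for the barrier in electronic energy above the separated molecules at ωB97M-V/def2-TZVP//B3LYP-D3(BJ)/def2-SVP in the gas phase was 0.2 kcal/mol too high, which counts as a hit. The product side comes out with a -46.0 kcal/mol reaction energy in electronic energy between the separate, relaxed molecules of the two sides at ωB97M-V/def2-TZVP//B3LYP-D3(BJ)/def2-SVP in the gas phase. The blind forecast of -36.0 kcal/mol for the reaction energy in electronic energy between the separate, relaxed molecules of the two sides at ωB97M-V/def2-TZVP//B3LYP-D3(BJ)/def2-SVP in the gas phase was 10.0 kcal/mol too high.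

From where else can you count? Start at the complex, and the same saddle point carries a barrier of 16.1 kcal/mol in electronic energy above the complex of the two partners at ωB97M-V/def2-TZVP//B3LYP-D3(BJ)/def2-SVP in the gas phase.

What do other levels say on the same geometries? Side by side, keeping the structures of the saddle point and of the minima on both sides as B3LYP-D3(BJ)/def2-SVP gave them, the barrier in electronic energy above the separated molecules in the gas phase is 10.5 kcal/mol at B3LYP-D3(BJ)/def2-SVP, 15.5 kcal/mol at M06-2X/6-311+G(d,p), 13.5 kcal/mol at M06-2X/6-31G(d), 17.8 kcal/mol at ωB97X-D/def2-TZVP and 17.8 kcal/mol at ωB97M-V/def2-TZVP. Against the geometry's own level, going from B3LYP-D3(BJ)/def2-SVP to ωB97X-D/def2-TZVP//B3LYP-D3(BJ)/def2-SVP, in electronic energy in the gas phase, raises the barrier, counted from the separated molecules, by 7.3 kcal/mol.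

And a surrounding medium? For acetonitrile, going from the gas phase to the SMD (solvation model based on density) continuum model of acetonitrile at B3LYP-D3(BJ)/def2-SVP, in electronic energy, lowers the barrier, counted from the separated molecules, by 1.3 kcal/mol. For toluene, going from the gas phase to the SMD (solvation model based on density) continuum model of toluene at B3LYP-D3(BJ)/def2-SVP, in electronic energy, moves the barrier, counted from the separated molecules, by 0.5 kcal/mol, which counts as about the same.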